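At the reactant end of the path stands `C1COC([C:7]([S:8][CH2:3][CH:2]=[CH2:4])=[CH2:9])O1`, with every bond still as drawn. S8 links two unsaturated fragments. On one side it is bonded to C7, which carries the five-membered ring with two oxygen atoms and is doubly bonded to the terminal methylene C9. On the other side it is bonded to the methylene C3, which is joined to C2, and C2 is doubly bonded to the terminal methylene C4. The chain C9, C7, S8, C3, C2, C4 therefore holds six atoms, with a double bond at each end and the sulfur-carbon single bond S8-C3 in the middle.

The product is `C1COC([C:7](=[S:8])[CH2:9][CH2:4][CH:2]=[CH2:3])O1`. Comparison of the two structures shows what has to happen. C9-C4 forms between the two terminal methylene carbons. S8-C3 breaks. C7-S8 rises to a double bond, and C3-C2 rises to a double bond. C9-C7 drops to a single bond, and C2-C4 drops to a single bond. One bond forms, one breaks, and four change their order, all within the six-atom chain; the ring with the two oxygen atoms keeps its bonds throughout. In the calculation the reacting atoms form a ring of six atoms at the transition state, of boat shape.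

Three questions are open. Where do C9 and C4 stand, and how intact is the bond from sulfur to C3, at the start of the stretch in which the bonds change? Where on that stretch does the transition state lie? How high is the barrier?

Two conventions are needed to follow the path. For the measures of bonding, the bond orders are of Wiberg's kind, in the IAO basis and the charges are IAO charges. For the energies, what follows is electronic energy at B3LYP-D3(BJ)/def2-SVP in the gas phase wherever nothing else is named, with each barrier counted from the minimum at the reactant end of the path.

The place to look at the start of the stretch is the gap between the two terminal carbons, set against the bond from sulfur to the allylic carbon: at 3% of the stretch of the path in which the bonds change the electronic energy at B3LYP-D3(BJ)/def2-SVP in the gas phase is 7.4 kcal/mol above the minimum at the reactant end of the path, with C9-C4 at 2.81 Å (bond order 0.03), S8-C3 at 1.93 Å (0.88).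

The next thing to look at is the top of the profile, and the same two contacts there. As for its location, the transition state lies at 52% of the stretch of the path in which the bonds change. The computed path has this: at 52% of the stretch of the path in which the bonds change the electronic energy at B3LYP-D3(BJ)/def2-SVP in the gas phase is 21.6 kcal/mol above the minimum at the reactant end of the path, with C9-C4 at 2.19 Å (bond order 0.39), S8-C3 at 2.42 Å (0.41). On the character of the saddle point, judged by how far the bond changes have come, the transition state is central.

How are the two changes placed on the stretch? For the breaking bond, S8-C3 is half changed at 47% of the stretch of the path in which the bonds change. For the new bond, C9-C4 is half changed at 57% of that stretch. Does an intermediate interrupt the passage? In the calculation, the path has a single stage.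

There remains the height of the climb. The optimised structures yield a barrier in electronic energy above the minimum at the reactant end of the path at B3LYP-D3(BJ)/def2-SVP in the gas phase that comes to 21.6 kcal/mol. A single-point evaluation on the same geometries leads to a barrier in electronic energy above the minimum at the reactant end of the path at ωB97M-V/def2-TZVP//B3LYP-D3(BJ)/def2-SVP in the gas phase that comes to 29.8 kcal/mol.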